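`FC(F)[CH2:1][OH:5].C1CC1[CH:9]=[O:4]>>FC(F)[CH:1]=[O:5].C1CC1[CH2:9][OH:4]`

`FC(F)[CH2:1][OH:5].COC[CH:9]=[O:4]>>FC(F)[CH:1]=[O:5].COC[CH2:9][OH:4]`

Each of the two reactions drawn here, read from left to right, is an uncatalysed transfer of two hydrogens from an alcohol to a carbonyl group.

Same in both: the alcohol, whose C1 carries O5-H5, H1 and a difluoromethyl group, and the bond changes. Each member takes this alcohol and an aldehyde with its carbonyl at C9 and O4. H1 goes from carbon to carbon: H1-C1 breaks and H1-C9 forms. H5 goes from oxygen to oxygen: O5-H5 breaks and H5-O4 forms. C1-O5 rises to a double bond, and C9-O4 drops to a single bond.

The one change is the group on C9. In the cyclopropyl member, C9 carries the cyclopropyl group. That group is a three-membered carbon ring, attached through one ring carbon. In the methoxymethyl member, C9 carries the methoxymethyl group instead: a methylene carbon bonded to C9, then the ether oxygen, then a methyl. Note for later: in each member the group sits directly on a reacting atom, the carbon that takes up H1.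

Products: the alcohol turns into difluoroacetaldehyde in both members. The aldehyde turns into a primary alcohol, with the former H1 on C9 and the former H5 on O4. That is cyclopropylmethanol in the cyclopropyl member, and an alcohol that keeps its ether oxygen in the methoxymethyl member.

All barriers here are electronic energies from one level, B3LYP-D3(BJ)/def2-SVP; at 1.0 kcal/mol or less a gap counts as too close to call; the geometries come from the gas phase for both media; either member's barrier starts from the separated molecules. In the gas phase the barrier is 26.7 kcal/mol for the cyclopropyl member and 22.0 kcal/mol for the methoxymethyl member: the methoxymethyl member has the lower barrier, by 4.7 kcal/mol. In a conductor-like polarizable continuum model of toluene the calculation gives 27.7 kcal/mol for the cyclopropyl member and 23.6 kcal/mol for the methoxymethyl member; between the two lies a gap of 4.1 kcal/mol, the methoxymethyl member being the lower. The change from the gas phase to the conductor-like model of toluene moves the cyclopropyl member's barrier by +1.0 kcal/mol and the methoxymethyl member's by +1.6 kcal/mol: the gap (the methoxymethyl member's barrier less the cyclopropyl member's) goes from -4.7 kcal/mol to -4.1 kcal/mol and so moves by 0.6 kcal/mol. Taking the counted pairs of the class together, 250 pairs of 226 reactions, 1.4 kcal/mol is the median size of a barrier's move and 0.2 kcal/mol that of a gap's; eight of ten gaps move by 0.5 kcal/mol or less; 136 of the pairs have a gap that is called in the gas phase: in the conductor-like model of toluene the order is kept in 121 of these, turned round in none and too close to call in 15; this pair is among those counted. Turning to a further pair of the class, what the gap is in the gas phase serves as the estimate in the conductor-like model of toluene, and eight of ten stay within 0.5 kcal/mol of that; against a gap's 0.2 kcal/mol, a barrier's own median move is 1.4 kcal/mol: twice as much or more; none of these numbers says how accurate the continuum model is. The gap of this pair moves by 0.6 kcal/mol, which lies beyond the 0.5 kcal/mol that covers eight cases of ten; the pair's order holds: the methoxymethyl member has the lower barrier in the gas phase and in the conductor-like model of toluene.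

How often such an estimate holds was counted on some computed cases of the class; for further cases it may hold less often.

The gas-phase barriers are better taken from ωB97M-V/def2-TZVP, which on the same geometries gives 35.1 kcal/mol for the cyclopropyl member and 31.8 kcal/mol for the methoxymethyl member.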